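The first thought on seeing `C1C([N:2]2C[C@@H]3CCCCN3C[C@@H]2Cc2ccc(cc2)Cl)CCN(C1)c1n[nH]c(n1)N.C[CH2:3][Br:8]>>C[CH2:3][N@@+:2]1(C2CCN(c3n[nH]c(N)n3)CC2)C[C@@H]2CCCCN2C[C@@H]1Cc1ccc(Cl)cc1.[Br-:8]` would be that charge has to separate between N2 and the departing bromide. The change drawn is a halide displacement at carbon by a tertiary amine.

What would that separation demand? The forecaster reasoned that the transition state must lean on the attraction between the developing ions, which would push the barrier up and the transition state late. What of the nucleophile itself? N2 was expected to be a poor nucleophile, with a secondary piperidinyl carbon on it and a ring carbon carrying the chlorobenzyl group beside it. The forecaster reasoned that quaternising such a nitrogen would be hard. The methyl group of the bromoethane should hinder the approach further and add to the barrier. Bromide should offset this somewhat as a good leaving group. The forecaster concluded on a single figure for the free energy barrier from these considerations. A late transition state should have the carbon-bromine bond stretched well beyond its normal length. The forming bond should stay somewhat longer than with unhindered amines, and it should remain considerably longer than the finished bond.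

Those are expectations, and a sceptic wants to know what stands behind any number set against them. The source of the energies and geometries is a neural network potential named OrbMol v2. Numbers mean gas-phase free energy (low modes after Grimme, 298 K, 1 atm), counted from the complex of both partners, except where stated.

How high is the climb? The step faces a 35.5 kcal/mol barrier. The blind forecast of 31.0 kcal/mol for the barrier ended up 4.5 kcal/mol too low. The barrier belongs to a single starting conformer.

Next comes the transition state itself, and a sceptic asks what its measures mean. GFN2-xTB supplied both the charges and the Wiberg bond orders.

What angle does C3 hold between the incoming nitrogen and the departing bromine? The optimised structure shows N2-C3-Br8 at 157° at the saddle.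

How far has the new bond come? The product side gives N2-C3 at 1.53 Å at the path's end as the mark to compare with. At the saddle point the computation returns an N2-C3 bond order of 0.37 in the transition structure and an N2-C3 distance of 2.01 Å at the saddle point. As to the forming bond, the forecast of 2.07 Å for N2-C3 turned out 0.06 Å too long.

And the breaking bond? The reactant side has a C3-Br8 length of 1.95 Å at the start of the path. The saddle point shows a C3-Br8 bond order of 0.49 at the transition state with C3-Br8 at 2.59 Å in the transition structure. The guess of 2.60 Å for C3-Br8 turned out 0.01 Å too long. The potential stands in for ωB97M-V with def2-TZVPD.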